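In the reaction `FC(F)(F)[C:4]#[N+:2][S-:8].C[C:7](C)=[N:6]CC#N>>C[C:7]1(C)[S:8][N:2]=[C:4](C(F)(F)F)[N:6]1CC#N`, a trifluoromethyl group sits on C4, and S8 is the terminal atom on N2. Two methyl groups sit on C7, and N6 carries a methylene group that bears a cyano group. The step drawn here, read from left to right, is a 1,3-dipolar cycloaddition of a nitrile sulfide to an imine. Partner A is `FC(F)(F)[C:4]#[N+:2][S-:8]`, which bears N2, C4 and S8, and partner B is `C[C:7](C)=[N:6]CC#N`, which bears N6 and C7. As drawn, N2 bears a positive formal charge and S8 a negative one. Two bonds form, C4-N6 and S8-C7. C4-N2 is drawn triple in partner A and double in the product, and N6-C7 drops to a single bond. The product contains a five-membered ring. Do the two new bonds grow at one pace, or has one of them come further at the saddle point? Which partner gives electrons? What does it cost to bend each partner into its shape at the saddle point?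

The distances come first. The optimised transition state has C4-N6 at 1.98 Å and S8-C7 at 3.26 Å at the transition state. The product end of the path has a C4-N6 distance of 1.39 Å at the product end of the path and an S8-C7 distance of 1.88 Å. Bond orders offer a second measure of how far each change has gone. The charges are IAO charges and the bond orders are of Wiberg's kind, in the IAO basis, at B3LYP-D3(BJ)/def2-SVP. The bond order of C4-N6 at the transition state, 0.34, is larger than that of S8-C7, 0.10. Measured against the product, C4-N6 has covered 29% of the way to its product bond order at the transition state, and S8-C7 has covered 11% of the way to its product bond order. C4-N6 is further along than S8-C7 at the transition state. The motion across the saddle point carries a single imaginary frequency of 281i cm-1, and of the stretching of the two forming bonds in the imaginary mode, C4-N6 makes up 85%. And the two multiple bonds of the reactants? The saddle point has a C4-N2 bond order of 2.13 at the transition state and an N6-C7 bond order of 1.69. Where does this structure lie between reactants and product? On average the two forming bonds stand at 20% of their change in bond order, and this is an early transition state.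

Now the direction of electron flow. Partner B has given up 0.19 e of charge at the transition state, and partner A has taken up 0.19 e of charge at the transition state. Among the frontier orbitals, the gap from the HOMO of partner A to the LUMO of partner B at B3LYP-D3(BJ)/def2-SVP, 6.3 eV, is larger than the gap from the HOMO of partner B to the LUMO of partner A at B3LYP-D3(BJ)/def2-SVP, 5.4 eV.

The next question concerns energy. What follows is electronic energy at ωB97X-D/def2-TZVP on geometries from B3LYP-D3(BJ)/def2-SVP in the gas phase wherever nothing else is named, with each barrier counted from the separated molecules. For the bending of the two partners, the electronic distortion energy of partner A at B3LYP-D3(BJ)/def2-SVP in the gas phase, 10.6 kcal/mol, is larger than that of partner B, 1.2 kcal/mol. Set against this cost is an electronic interaction energy of -17.9 kcal/mol between the two distorted partners at the transition state at B3LYP-D3(BJ)/def2-SVP in the gas phase. What does the climb to the saddle point amount to? The calculation gives a barrier in electronic energy above the separated molecules at ωB97X-D/def2-TZVP//B3LYP-D3(BJ)/def2-SVP in the gas phase that comes to 2.9 kcal/mol. Where does the step end? The path closes with a reaction energy of -49.1 kcal/mol in electronic energy between the separate, relaxed molecules of the two sides at ωB97X-D/def2-TZVP//B3LYP-D3(BJ)/def2-SVP in the gas phase.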